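`CC(C)O/[CH:3]=[CH:6]\[CH2:2][O:8][CH:4]=[CH2:7]>>CC(C)O[C@H:3]([CH2:7][CH:4]=[O:8])[CH:6]=[CH2:2]`

`N#CC/[CH:3]=[CH:6]\[CH2:2][O:8][CH:4]=[CH2:7]>>N#CC[C@@H:3]([CH2:7][CH:4]=[O:8])[CH:6]=[CH2:2]`

The pair shown is made of two reactions of a single class: from left to right as drawn, a Claisen-type [3,3]-sigmatropic rearrangement of an allyl vinyl or allyl aryl ether, sulfide or amine each time.

Both members are built on the same six-atom chain, C7, C4, O8, C2, C6, C3, with O8 as its ether oxygen. On the left-hand side of the isopropoxy member and of the cyanomethyl member stands an open-chain ether: O8 carries a vinyl unit through C4, with a double bond between C4 and C7, and an allyl unit through C2, with a double bond between C6 and C3. On the right-hand side of each stands an open-chain aldehyde: C4 is the carbonyl carbon with O8 as its oxygen, the methylene carbon C7 joins it to C3, and C3 bears a vinyl unit of C6 and C2, with C2 as the methylene end. The new bond C7-C3 forms, and O8-C2 breaks. C4-O8 rises to a double bond, C2-C6 rises to a double bond, C7-C4 drops to a single bond and C6-C3 drops to a single bond. The one group changed is the substituent on C3: the isopropoxy group, bound through its oxygen, in the isopropoxy member, and the cyanomethyl group, bound through its methylene carbon, in the cyanomethyl member. On both sides of each reaction this group sits directly on C3, an atom whose bonds change.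

Reaction energies are ranked with their signs, the more negative being the lower, and not ranked at 1.0 kcal/mol or less apart; neither the level nor the medium changes: each number is a reaction energy at B3LYP-D3(BJ)/def2-SVP in the gas phase; either member's reaction energy is a difference between the reactant and the product, each at its lowest located minimum: right-hand side less left-hand side; neither kind of energy has structures of its own: structures and harmonic frequencies are those of B3LYP-D3(BJ)/def2-SVP; the zero-point-corrected energy of a molecule is its electronic energy together with what its harmonic vibrations hold at absolute zero.

In electronic energy, -12.6 kcal/mol is computed as the reaction energy of the isopropoxy member, -19.4 kcal/mol as that of the cyanomethyl member; the cyanomethyl member's reaction energy is the lower of the two, by 6.8 kcal/mol.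

The isopropoxy member has a reaction energy of -13.3 kcal/mol in the zero-point-corrected energy, the cyanomethyl member one of -19.6 kcal/mol; the two differ by 6.3 kcal/mol, with the cyanomethyl member the lower.

The difference, the cyanomethyl member's reaction energy less the isopropoxy member's, is what a formal exchange would cost or give: the cyanomethyl member's reaction forwards together with the isopropoxy member's backwards.

On going from electronic energy to the zero-point-corrected energy the reaction energy of the isopropoxy member shifts by -0.7 kcal/mol, the one of the cyanomethyl member by -0.2 kcal/mol; the difference was -6.8 kcal/mol and becomes -6.3 kcal/mol: a change of 0.5 kcal/mol.

For this class the count runs over 1,477 pairs, which draw on 1,515 reactions: by size, reaction energies shift by 0.4 kcal/mol in the median and differences change by 0.2 kcal/mol; eight in ten differences change by no more than 0.4 kcal/mol; a lower member can be named in electronic energy in 1,083 pairs: in the zero-point-corrected energy the same member is lower in 1,047, the other in none, and the call is too close in 36; this pair was itself counted.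

For one more pair from the class, estimate the difference in the zero-point-corrected energy by the one in electronic energy; eight times out of ten the two lie within 0.4 kcal/mol; of the 1,083 ranked pairs the ranking survives in 1,047; the 0.2 kcal/mol of a difference compares with 0.4 kcal/mol for a reaction energy on its own: at least double; whether the harmonic treatment is right in itself, these counts do not say.

In this pair the difference changes by 0.5 kcal/mol, outside the rule's 0.4 kcal/mol; the ranking is the same both times: the cyanomethyl member lies lower in electronic energy and in the zero-point-corrected energy.

How often such an estimate holds was counted on some computed cases of the class; for further cases it may hold less often.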